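On seeing the structures, the forecaster thought of two hydrogens leaving a ring as one molecule. I read the drawing for myself before going on. `CN(C)C(=O)[C@@H:6]1[CH:5]=[CH:4][CH2:9]O1` is a five-membered ring with one oxygen. C6 and C9 are both bonded to that oxygen. C6 bears H6 and the dimethylamide group. C9 bears H9. C4 and C5 carry the ring double bond, with C5 joined to C6 and C4 joined to C9.

As drawn, from left to right, this step is a loss of dihydrogen from a five-membered ring (a 1,4-elimination across the ring).

I write down the changes one at a time. H6-H9 forms. H6-C6 breaks. C9-H9 breaks. C6-C5 rises to a double bond. C4-C9 rises to a double bond. C5-C4 drops to a single bond. Both carbon-oxygen bonds of the ring stay, and the dimethylamide group stays on C6. The products are `CN(C)C(=O)[c:6]1[cH:5][cH:4][cH:9]o1` and `[H][H]`. Three bonds carry the story, and I keep my eye on them: H6-C6, C9-H9 and H6-H9.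

Now the forecaster's reasoning. The forecaster reasoned that two strong carbon-hydrogen bonds would have to be largely broken before the new bond between the hydrogens was complete. It reasoned that the stabilisation of the product ring would be only partly present at the saddle point. Those two points would set the cost of the climb. The forecaster argued that the ring would hold the two reacting carbons close. That hold should ease the climb. The dimethylamide group on C6 should ease the removal of H6 a little. The forecaster expected H6-C6 to be stretched a little further than C9-H9 at the saddle point. It expected a central transition state.

I turn to the calculation and begin with geometry. The saddle point has a single imaginary frequency of 1593i cm-1. I take H6-C6 and read its two distances. The optimised structures have an H6-C6 distance of 1.11 Å at the reactant end of the path and an H6-C6 distance of 1.51 Å at the transition state. The forecast of 1.52 Å for H6-C6 is 0.01 Å longer than the calculated value and counts as a hit.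

Next I take C9-H9 in the same way. Here the calculation has a C9-H9 distance of 1.11 Å at the reactant end of the path and a C9-H9 distance of 1.49 Å at the transition state. The forecast of 1.48 Å for C9-H9 is 0.01 Å shorter than the calculated value and counts as a hit.

The third bond is the new one. For it I read an H6-H9 distance of 1.07 Å and an H6-H9 distance of 0.76 Å at the product end of the path.

Distances are one measure, and I want a second one. By bond order is meant the Wiberg bond order in the IAO basis, by charge the IAO charge, at B3LYP-D3(BJ)/def2-SVP. The saddle point carries an H6-C6 bond order of 0.45 at the transition state, a C9-H9 bond order of 0.48 and an H6-H9 bond order of 0.41. The ring bonds stand at a C6-C5 bond order of 1.21, a C4-C9 bond order of 1.23 and a C5-C4 bond order of 1.65.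

Now the charges on the two hydrogens. H6 goes from a charge of 0.13 e on H6 at the reactant end of the path to a charge of 0.00 e on H6 at the transition state. H9 goes from a charge of 0.13 e on H9 at the reactant end of the path to a charge of 0.01 e on H9 at the transition state. I check the carbons that held them. C6 goes from a charge of 0.05 e on C6 at the reactant end of the path to a charge of 0.10 e on C6 at the transition state. C9 goes from a charge of -0.03 e on C9 at the reactant end of the path to a charge of 0.01 e on C9 at the transition state.

I look at the motion across the top of the path. H6-H9 makes up 53% of the stretching of the three forming and breaking bonds in the imaginary mode. H6-C6 makes up 22% of the stretching of the three forming and breaking bonds in the imaginary mode, and C9-H9 makes up 24% of the stretching of the three forming and breaking bonds in the imaginary mode.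

How far has each bond come? I take the two breaking bonds, then the forming one. H6-C6 has covered 51% of the way to its product bond order at the transition state. C9-H9 has covered 49% of the way to its product bond order. H6-H9 has covered 41% of the way to its product bond order. On average the three forming and breaking bonds stand at 47% of their change in bond order. The blind forecast that the transition state would be central holds: the saddle point is central. H6-C6 and C9-H9 are about equally far along at the transition state. I also follow them along the path. Along the path H6-C6 and C9-H9 change together, and along the path the bonds change in one stage.

That leaves the energy, and I take it last. Barriers are counted from the minimum at the reactant end of the path; unless something else is named they are given in electronic energy with zero-point energy, in the gas phase, at ωB97M-V/def2-TZVP//B3LYP-D3(BJ)/def2-SVP. For the step as a whole I have a reaction energy in electronic energy with zero-point energy between the minima at the two ends of the path at ωB97M-V/def2-TZVP//B3LYP-D3(BJ)/def2-SVP in the gas phase that comes to 5.9 kcal/mol.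

I ask what a continuum medium does to the climb. Going from the gas phase to the SMD (solvation model based on density) continuum model of acetonitrile at B3LYP-D3(BJ)/def2-SVP, in electronic energy, moves the barrier, counted from the reactant at its lowest located minimum, by 0.5 kcal/mol, which counts as about the same. Going from the gas phase to the SMD (solvation model based on density) continuum model of toluene at B3LYP-D3(BJ)/def2-SVP, in electronic energy, moves the barrier, counted from the reactant at its lowest located minimum, by 0.3 kcal/mol, which counts as about the same.

Now I compare the methods on one set of structures. In the calculation, keeping the structures of the saddle point and of the minima on both sides as B3LYP-D3(BJ)/def2-SVP gave them, the barrier in electronic energy with zero-point energy above the minimum at the reactant end of the path in the gas phase is 44.9 kcal/mol at B3LYP-D3(BJ)/def2-SVP, 47.6 kcal/mol at B3LYP-D3(BJ)/6-31G(d), 46.3 kcal/mol at B3LYP-D3(BJ)/def2-TZVP, 43.9 kcal/mol at PBE0-D3(BJ)/def2-SVP and 48.3 kcal/mol at ωB97M-V/def2-TZVP. The blind forecast of 46.0 kcal/mol for the barrier in electronic energy with zero-point energy above the minimum at the reactant end of the path at ωB97M-V/def2-TZVP//B3LYP-D3(BJ)/def2-SVP in the gas phase lies 2.3 kcal/mol under the calculated value.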